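At the reactant end of the path stands one molecule, `C=[C:8]([O:9][NH:4]C)[C:1](N)=O`. Its centre is the vinylic carbon C8, which carries three things: a terminal methylene group, the oxygen O9, and the carbonyl carbon C1 of a primary amide group. O9 is bonded in turn to N4, and N4 bears a methyl group and the hydrogen H4. Read along the chain, H4, N4, O9, C8 and C1 are joined one to the next, so that H4 and C1 are the two ends of a run of five atoms.

The products are `C=[C-:8]/[O+:9]=[N:4]/C` and `N[CH:1]=O`. In the second of them C1 has kept its amino group and its carbonyl oxygen and now carries the former H4. In the other fragment C8 is drawn with a negative formal charge and O9 with a positive one, and N4 has a double bond to O9. Comparison of the two sides gives the list of changes. C1-C8 breaks, which cuts the amide group off the vinylic carbon. N4-H4 breaks, which frees the hydrogen. C1-H4 forms, which gives C1 its new substituent. One molecule becomes two.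

Three questions are open. Does the hydrogen leave N4 while it arrives at C1, or is there a part of the path in which it belongs to neither atom? Where in the stretch of bond change does the energy maximum lie? How high is it?

Two conventions are needed for what comes next: by bond order is meant the Wiberg bond order in the IAO basis, by charge the IAO charge. In addition, the level is B3LYP-D3(BJ)/def2-SVP in the gas phase and the energies are given in electronic energy, unless something else is named; a barrier is counted from the minimum at the reactant end of the path.

The hydrogen is the place to begin, since it takes part in two of the three changes. The calculation finds that along the path N4-H4 and C1-H4 change together. As for the course of the whole reaction, the path runs in one stage.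

What does the molecule look like when the hydrogen stands between its two partners? The things to look at are the two distances from H4 and the separation of the two carbon atoms: at 49% of the stretch of the path in which the bonds change the electronic energy at B3LYP-D3(BJ)/def2-SVP in the gas phase is 87.4 kcal/mol above the minimum at the reactant end of the path, with C1-H4 at 1.26 Å (bond order 0.58), C1-C8 at 2.17 Å (0.29), N4-H4 at 1.54 Å (0.31).

Next comes the position of the energy maximum. In the computed path the transition state lies at 55% of the stretch of the path in which the bonds change. The comparison of the carbon-carbon cleavage with the new bond to hydrogen is made there too: at the transition state, C1-C8 and C1-H4 are about equally far along. The climb to this point comes out as an 87.9 kcal/mol barrier in electronic energy above the minimum at the reactant end of the path at B3LYP-D3(BJ)/def2-SVP in the gas phase. On the same geometries, a second functional with a bigger basis set gives a 94.8 kcal/mol barrier in electronic energy above the minimum at the reactant end of the path at ωB97M-V/def2-TZVP//B3LYP-D3(BJ)/def2-SVP in the gas phase.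

Beyond the maximum the two fragments go apart. What remains to be seen is how much of the old bonds from C1 and from H4 is still present, and where the energy stands on the product side: at 75% of the stretch of the path in which the bonds change the electronic energy at B3LYP-D3(BJ)/def2-SVP in the gas phase is 86.4 kcal/mol above the minimum at the reactant end of the path, with C1-H4 at 1.13 Å (bond order 0.80), C1-C8 at 2.46 Å (0.09), N4-H4 at 1.87 Å (0.10).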